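`Fc1ccc([C:5]#[N+:6][O-:2])cc1.C[C:4](Br)=[CH2:9]`

Every member starts from the same dipole, `[O-][N+]#Cc1ccc(F)cc1`. In its labelled form, `Fc1ccc([C:5]#[N+:6][O-:2])cc1`, C5 carries a fluorophenyl ring and is bonded to N6, which carries O2; N6 bears a formal positive charge and O2 a formal negative one. The alkene partner has a bare methylene end, C9, and a substituted end, C4. On C4 sit a methyl group and one further group, and that further group is all that varies. It stands directly on a reacting atom.

In the order used here, the partners are the bromo member `[CH2:9]=[C:4](C)Br`, the fluoro member `[CH2:9]=[C:4](C)F`, the formyl member `[CH2:9]=[C:4](C)C=O`, the chloro member `[CH2:9]=[C:4](C)Cl`, the trifluoromethyl member `[CH2:9]=[C:4](C)C(F)(F)F` and the methyl member `[CH2:9]=[C:4](C)C`. As drawn, they fall into two groups of three: bromo, fluoro and chloro put a halogen atom on C4, while formyl, trifluoromethyl and methyl put a carbon atom there.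

Which bonds change? For the bromo member the reaction is `Fc1ccc([C:5]#[N+:6][O-:2])cc1.C[C:4](Br)=[CH2:9]>>C[C@:4]1(Br)[O:2][N:6]=[C:5](c2ccc(F)cc2)[CH2:9]1`. Two bonds form: C5-C9 joins the nitrile carbon to the methylene end, and O2-C4 joins the oxygen to the substituted end. C9-C4 drops to a single bond, and C5-N6 drops from a triple to a double bond. At the transition state the reacting atoms form a ring of five atoms. The product, here `C[C@@:4]1(Br)[CH2:9][C:5](c2ccc(F)cc2)=[N:6][O:2]1`, contains a ring made of O2, N6, C5, C9 and C4.

How should the group on C4 act on the barrier? From the structures one would expect two things to weigh against each other. The forecaster reasoned that a group on C4 should help by lowering the empty orbital of the alkene and by taking up the charge building at C4. The forecaster thought that the size of the group would count against it at the carbon where the new bond to oxygen forms.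

The forecaster expected that the formyl member would have the lowest barrier, because its carbonyl would be in direct conjugation with the alkene. The forecaster judged that the trifluoromethyl member would come next, because its inductive pull should outweigh its size. The forecaster expected that bromo and then chloro would follow, because both should be polarizable acceptors with bromine slightly the better. The forecaster expected that fluoro would sit above chloro, because fluorine should be a poor acceptor and a lone-pair donor. The forecaster reasoned that the methyl member would have the highest barrier, because two donating alkyl groups on C4 would raise the orbital energy and stand in the way of the oxygen.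

How high do the barriers stand? Barriers are counted from the separated molecules; unless something else is named they are given in electronic energy, in the gas phase, at ωB97M-V/def2-TZVP//B3LYP-D3(BJ)/def2-SVP. The blind forecast that the barriers would rise in the order the formyl member, the trifluoromethyl member, the bromo member, the chloro member, the fluoro member and the methyl member does not hold: in rising order of the barrier in electronic energy above the separated molecules at ωB97M-V/def2-TZVP//B3LYP-D3(BJ)/def2-SVP in the gas phase: the formyl member, 12.5 kcal/mol, and the trifluoromethyl member, 12.7 kcal/mol, and the methyl member, 13.1 kcal/mol, about the same; the fluoro member, 14.7 kcal/mol, and the bromo member, 14.9 kcal/mol, and the chloro member, 15.0 kcal/mol, about the same. Across the six members the calculation finds a range of 2.5 kcal/mol between the lowest and the highest value of the barrier in electronic energy above the separated molecules at ωB97M-V/def2-TZVP//B3LYP-D3(BJ)/def2-SVP in the gas phase in the series.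

What of the energy of the whole reaction? For the six ring formations, in rising order of the reaction energy in electronic energy between the separate, relaxed molecules of the two sides at ωB97M-V/def2-TZVP//B3LYP-D3(BJ)/def2-SVP in the gas phase: the fluoro member, -58.1 kcal/mol; the bromo member, -53.9 kcal/mol, and the chloro member, -53.8 kcal/mol, about the same; the methyl member, -52.7 kcal/mol, and the trifluoromethyl member, -52.0 kcal/mol, about the same; the formyl member, -48.1 kcal/mol. Does the reaction energy go along with the barrier here?

Among the six members, in every pair that differs in both, the lower barrier in electronic energy above the separated molecules at ωB97M-V/def2-TZVP//B3LYP-D3(BJ)/def2-SVP in the gas phase goes with the higher reaction energy between the separate, relaxed molecules of the two sides.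

Now the transition states themselves. Bond orders are Wiberg bond orders in the IAO basis, at B3LYP-D3(BJ)/def2-SVP. The transition state is early in all six members. The optimised structures have lengths of 2.19 Å for C5-C9 and 2.40 Å for O2-C4 at the transition state of the bromo member, and lengths of 2.23 Å for C5-C9 and 2.40 Å for O2-C4 at the transition state of the fluoro member. Next stand lengths of 2.19 Å for C5-C9 and 2.46 Å for O2-C4 at the transition state of the formyl member, and lengths of 2.19 Å for C5-C9 and 2.41 Å for O2-C4 at the transition state of the chloro member. The remaining two have lengths of 2.21 Å for C5-C9 and 2.36 Å for O2-C4 at the transition state of the trifluoromethyl member, and lengths of 2.23 Å for C5-C9 and 2.43 Å for O2-C4 at the transition state of the methyl member. Does the O2-C4 distance at the transition state go along with the barrier?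

Among the six members, in three of the six pairs that differ in both, the lower barrier in electronic energy above the separated molecules at ωB97M-V/def2-TZVP//B3LYP-D3(BJ)/def2-SVP in the gas phase goes with the shorter O2-C4 distance at the transition state, in the other three with the longer: the two do not go one way together; in three further pairs the barrier differs though that distance does not.

Bond orders come next. C5-C9 stands at 31% of its change in bond order at the transition state of the formyl member, and O2-C4 stands at 16% of its change in bond order. In the trifluoromethyl member, C5-C9 stands at 30% of its change in bond order at the transition state of the trifluoromethyl member, and O2-C4 stands at 21% of its change in bond order.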